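Start with what the drawing gives. In `CC[C:9]#[N+:6][CH2-:2]` an ethyl group sits on C9, and C9 is triple-bonded to N6. N6 carries a formal positive charge, and next to it stands C2, a methylene end with a formal negative charge. The partner, `COC[C:7]#[CH:5]`, is an alkyne with two different ends: C7 bears the methoxymethyl group, and C5 bears a hydrogen.

C9 and C2 are the two ends that have to reach the alkyne, and the alkyne can be taken up in two ways. The substituted carbon at substituted carbon path is drawn as `CC[C:9]#[N+:6][CH2-:2].COC[C:7]#[CH:5]>>CC[C:9]1=[N:6][CH2:2][CH:5]=[C:7]1COC`. Here C9-C7 forms and C2-C5 forms, and the product is `CCC1=NCC=C1COC`. The substituted carbon at unsubstituted carbon path is drawn as `CC[C:9]#[N+:6][CH2-:2].COC[C:7]#[CH:5]>>CC[C:9]1=[N:6][CH2:2][C:7](COC)=[CH:5]1`. Here C9-C5 forms and C2-C7 forms, and the product is `CC[C:9]1=[N:6][CH2:2][C:7](COC)=[CH:5]1`. Each product holds a five-membered ring. In the one pairing the methoxymethyl group ends up on the ring carbon next to C9, and in the other on the ring carbon next to C2.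

For anyone choosing this alkyne, three questions come up. How long are the new bonds at each transition state? How high is each barrier? Does the gap between the barriers single out one path?

Begin with the pairing of C9 with C7. C9-C7 at the transition state of the substituted carbon at substituted carbon path, 2.47 Å, and C2-C5, 2.48 Å, are about the same. Now the pairing of C9 with C5: C2-C7 at the transition state of the substituted carbon at unsubstituted carbon path, 2.58 Å, is longer than C9-C5, 2.43 Å.

Distances give one measure. Bond orders are Wiberg bond orders in the IAO basis, at B3LYP-D3(BJ)/def2-SVP. How far has each new bond come on that scale? C9-C7 stands at 17% of its change in bond order at the transition state of the substituted carbon at substituted carbon path, and C2-C5 stands at 20% of its change in bond order. Moving to the other pair of new bonds, C9-C5 stands at 18% of its change in bond order at the transition state of the substituted carbon at unsubstituted carbon path, and C2-C7 stands at 17% of its change in bond order.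

Next comes the energy, and the two paths share their starting structures. Unless the sentence names something else, read every energy as electronic energy at ωB97M-V/def2-TZVP on geometries from B3LYP-D3(BJ)/def2-SVP in the gas phase and every barrier as measured from the separated molecules. In the calculation, the barrier in electronic energy above the separated molecules at ωB97M-V/def2-TZVP//B3LYP-D3(BJ)/def2-SVP in the gas phase on the substituted carbon at substituted carbon path, 5.5 kcal/mol, and that on the substituted carbon at unsubstituted carbon path, 6.3 kcal/mol, are about the same. Set side by side, the barrier in electronic energy above the separated molecules at ωB97M-V/def2-TZVP//B3LYP-D3(BJ)/def2-SVP in the gas phase of the substituted carbon at unsubstituted carbon path and that of the substituted carbon at substituted carbon path lie 0.8 kcal/mol apart, which counts as about the same. As for a verdict between the two, the substituted carbon at substituted carbon path and the substituted carbon at unsubstituted carbon path lie too close to name a winner.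

What separates the two transition states? Take the balance of the new bonds in each. At the transition state of the substituted carbon at substituted carbon path, C2-C5 and C9-C7 are about equally far along. Turning to the other pair of new bonds, C9-C5 and C2-C7 are about equally far along at the transition state of the substituted carbon at unsubstituted carbon path. Where does each transition state stand on the way from the open molecules to the ring? The transition state is early in both paths.

What about the two ring products themselves? The reaction energy in electronic energy between the separate, relaxed molecules of the two sides at ωB97M-V/def2-TZVP//B3LYP-D3(BJ)/def2-SVP in the gas phase on the substituted carbon at substituted carbon path, -98.5 kcal/mol, and that on the substituted carbon at unsubstituted carbon path, -97.7 kcal/mol, are about the same. The same two transition states also carry a second pair of barriers: the barrier in electronic energy above the separated molecules at B3LYP-D3(BJ)/def2-SVP in the gas phase on the substituted carbon at substituted carbon path, 3.2 kcal/mol, and that on the substituted carbon at unsubstituted carbon path, 3.7 kcal/mol, are about the same.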